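`FC(F)(F)[C@H:8]([CH2:3][CH:4]=[CH2:6])[CH:9]=[CH2:7]>>FC(F)(F)/[CH:8]=[CH:9]\[CH2:7][CH2:6][CH:4]=[CH2:3]`

`CO[C@@H:8]([CH2:3][CH:4]=[CH2:6])[CH:9]=[CH2:7]>>CO/[CH:8]=[CH:9]\[CH2:7][CH2:6][CH:4]=[CH2:3]`

The two reactions shown share their class: either one, taken from left to right as drawn, is a Cope rearrangement.

The trifluoromethyl member and the methoxy member share the same six reacting carbon atoms and the same bond changes. On the left-hand side of each stands an open-chain diene whose six-carbon chain reads C6, C4, C3, C8, C9, C7; C8 is a saturated carbon in the interior of that chain, bearing a hydrogen and the varied group. On the right-hand side of each stands another open-chain diene, whose chain reads C3, C4, C6, C7, C9, C8. The right-hand side has a new single bond, C6-C7, between two carbons that are unconnected on the left-hand side, and C3-C8 is lost. C4-C3 rises to a double bond and C8-C9 rises to a double bond, while C6-C4 drops to a single bond and C9-C7 drops to a single bond. The one group that is changed is the substituent on C8: a trifluoromethyl group in the trifluoromethyl member, a methoxy group in the methoxy member. On the left-hand side this group stands on C8, an end of the bond that is lost. On the right-hand side it stands on the same atom, now an alkene carbon at the end of the chain.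

Lower means further towards the negative; at 1.0 kcal/mol or less apart, two reaction energies are too close to call; for both members the reaction energy is taken between the reactant and the product, each at its lowest located minimum, right-hand side less left-hand side; the level B3LYP-D3(BJ)/def2-SVP and electronic energy are common to the four reaction energies; structures are not part of the comparison: reactants and products are the gas-phase ones in both media. In the gas phase the reaction energy of the trifluoromethyl member is 1.6 kcal/mol and that of the methoxy member -3.1 kcal/mol; the difference comes to 4.7 kcal/mol, and the lower value belongs to the methoxy member. The trifluoromethyl member has a reaction energy of 1.3 kcal/mol in a conductor-like polarizable continuum model of acetonitrile, the methoxy member one of -3.3 kcal/mol; the two differ by 4.6 kcal/mol, with the methoxy member the lower. On paper, the methoxy member's reaction forwards and the trifluoromethyl member's backwards add up to an exchange, whose energy is the methoxy member's reaction energy less the trifluoromethyl member's. The shifts from the gas phase to the conductor-like model of acetonitrile are -0.3 kcal/mol (the trifluoromethyl member) and -0.2 kcal/mol (the methoxy member); the difference reads -4.7 kcal/mol in the gas phase and -4.6 kcal/mol in the conductor-like model of acetonitrile and so changes by 0.1 kcal/mol. In this class, where 218 pairs of 172 reactions are counted, by size, reaction energies shift by 0.3 kcal/mol in the median and differences change by 0.3 kcal/mol; eight in ten differences change by no more than 0.7 kcal/mol; a lower member is named in the gas phase in 157 pairs; in the conductor-like model of acetonitrile that member stays lower in 147, gives way in none, and the call is too close in 10; that count includes this pair. For a pair of the class that was not counted, take the difference in the conductor-like model of acetonitrile to be its value in the gas phase: within 0.7 kcal/mol of that value eight times out of ten; the ranking is kept in 147 of 157 ranked pairs; for a single reaction energy the median shift, 0.3 kcal/mol, is not above the 0.3 kcal/mol by which a difference changes; what is measured is the change of medium, not the error of the continuum model. This pair: a change of 0.1 kcal/mol in the difference, within the 0.7 kcal/mol that covers eight pairs in ten; and the methoxy member keeps the lower reaction energy from the gas phase to the conductor-like model of acetonitrile.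

How often such an estimate holds was counted on some computed cases of the class; for further cases it may hold less often.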